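`[H]/N=[CH:2]\[O:8]C.N=[C:1]=[N:9]N`

The bonds to make are N9-C2 and C1-O8, and the bond to break is C2-O8, in `[H]/N=[CH:2]\[O:8]C.N=[C:1]=[N:9]N>>[H]/N=[C:1](/[N:9](N)/[CH:2]=N\[H])[O:8]C`. A carbon-nitrogen bond forms, a carbon-oxygen bond forms, a carbon-oxygen bond breaks and a carbon-nitrogen double bond becomes a single bond: this pattern the step shares with the other members of its class, steps that start from two molecules, all from a public data set, all recomputed alike. The sorting looks at the changing bonds and at which of them share an atom, at nothing beyond in the molecules; the members hold up to 10 non-hydrogen atoms.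

The imidate `[H]/N=[CH:2]\[O:8]C` is built around C2, which carries one hydrogen, a double bond to a nitrogen bearing one hydrogen, and O8, which bears a methyl group. The carbodiimide `N=[C:1]=[N:9]N` is built around C1, which stands between two double bonds: one to a nitrogen bearing one hydrogen, the other to N9. N9 carries an amino group. Each molecule has four non-hydrogen atoms and neither has a ring as drawn. Neither C1 nor C2 carries a carbon group, and the one carbon beyond the reacting atoms is the methyl group on O8.

O8 passes with its methyl group from C2 to C1, and N9 takes its place on C2. N9-C1 drops to a single bond. At the saddle point, N9, C2, O8 and C1 form a ring of four atoms. The two molecules end up as one open chain of eight non-hydrogen atoms, `[H]/N=[C:1](/[N:9](N)/[CH:2]=N\[H])[O:8]C`, with no by-product. In it, N9 bears C1, C2 and the amino group, C1 now bears the methoxy group, and C2 now bears N9.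

Barriers from the separated molecules, in electronic energy, in the gas phase, on geometries optimised at B3LYP-D3(BJ)/def2-SVP. This step's barrier is 40.6 kcal/mol at B3LYP-D3(BJ)/def2-SVP and 45.3 kcal/mol at ωB97M-V/def2-TZVP: it moves by +4.7 kcal/mol. Its class, 70 steps computed alike, has a median of +4.3 kcal/mol for that change, with eight of ten from +2.3 kcal/mol to +7.9 kcal/mol: this step lies inside that span. An estimate for a next step of the class computed alike: its barrier at B3LYP-D3(BJ)/def2-SVP and the class's median on top, 3.6 kcal/mol either way, for the barrier at ωB97M-V/def2-TZVP; eight of ten or more of the counted steps bear that out. This step's own barriers, 40.6 kcal/mol at B3LYP-D3(BJ)/def2-SVP and 45.3 kcal/mol at ωB97M-V/def2-TZVP, differ by 4.7 kcal/mol; adding the median gives 44.9 kcal/mol and leaves 0.4 kcal/mol: within the allowance. This step belongs to the 70 steps counted.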